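A forecaster working blind had the structures, the bonds that change, the level, the medium and the question before it, and it had no number from the calculation. It had neither an energy nor a distance for any transition state. The reaction in question is `CCC(=O)[N-:6][N+:2](C)=[CH2:5].NC(=O)[CH:8]=[CH2:7]>>CCC(=O)[N:6]1[N:2](C)[CH2:5][CH2:7][C@H:8]1C(N)=O`. As drawn, from left to right, this step is a 1,3-dipolar cycloaddition of an azomethine imine to an alkene. Partner A is `[CH2:5]=[N+:2](C)[N-:6]C(=O)CC`, which bears N2, C5 and N6, and partner B is `[CH2:7]=[CH:8]C(N)=O`, which bears C7 and C8.

In partner A the central atom N2 carries a methyl group and the formal positive charge, and a double bond joins it to the methylene end C5. The other end, N6, carries the formal negative charge and the propanoyl group. In partner B, C7 is the terminal alkene carbon and C8 bears the carbamoyl group. Two bonds form, C5-C7 and N6-C8. C5-N2 drops to a single bond, and C7-C8 drops to a single bond. The product holds a five-membered ring of three carbons and two nitrogens. The open questions were the height of the barrier, the lengths of the two forming bonds at the transition state, and the position of that transition state along the path.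

The forecaster reasoned that the dipole would act as the nucleophile. It mistakenly expected the filled frontier orbital of partner A to have its largest coefficient on C5, though in an azomethine imine that lies on the end nitrogen, and from this premise it argued that the carbon should reach for C7 of partner B. The forecaster judged that the propanoyl group would delocalise the charge on N6 and make it a weaker donor, so N6-C8 should trail. It thought the C5-C7 contact should be appreciably shorter than N6-C8. On the barrier, the forecaster argued that two effects would pull against each other. The acyl stabilisation of the dipole should raise it, while the polarised, activated alkene should lower it. The forecaster reasoned that trading pi bonds for new single bonds would make the step quite exothermic, so the transition state should be early, with both forming bonds still long.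

The calculation supplies these quantities one at a time. Its transition state is endo, with the carbonyl group of partner B s-cis to the reacting double bond beside it. That structure has a single imaginary frequency of 278i cm-1, and along the path the bonds change in one stage. The optimised geometry has a C5-C7 distance of 2.34 Å at the transition state. The forecast of 2.18 Å for C5-C7 turned out 0.16 Å too short. At the other end of the dipole stands an N6-C8 distance of 2.33 Å. The forecast of 2.50 Å for N6-C8 turned out 0.17 Å too long. For comparison, the ring closed at the product end of the path has a C5-C7 distance of 1.54 Å at the product end of the path and an N6-C8 distance of 1.48 Å.

The bonding of the saddle point comes next, and by bond order is meant the Wiberg bond order in the IAO basis, by charge the IAO charge, at B3LYP-D3(BJ)/def2-SVP. The forming bonds show C5-C7 with a bond order of 0.29 at the transition state and N6-C8 with a bond order of 0.21. Beside them stand C5-N2 with a bond order of 1.44 and C7-C8 with a bond order of 1.63. The structure carries a synchronicity of 0.83 at the transition state. C5-C7 makes up 80% of the stretching of the two forming bonds in the imaginary mode, and N6-C8 makes up 20% of the stretching of the two forming bonds in the imaginary mode. Between the partners, partner A has given up 0.05 e of charge at the transition state, and partner B has taken up 0.05 e of charge at the transition state. For the frontier orbitals of the two molecules, the gap from the HOMO of partner A to the LUMO of partner B at B3LYP-D3(BJ)/def2-SVP, 5.0 eV, and the gap from the HOMO of partner B to the LUMO of partner A at B3LYP-D3(BJ)/def2-SVP, 5.1 eV, are about the same.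

Energies come next. The setting, unless another is named: electronic energy, ωB97M-V/def2-TZVP//B3LYP-D3(BJ)/def2-SVP, the gas phase, with a barrier measured from the complex of the two partners. Bending each molecule into its shape at the saddle point has a price, and the electronic distortion energy of partner A at B3LYP-D3(BJ)/def2-SVP in the gas phase, 23.6 kcal/mol, is larger than that of partner B, 4.5 kcal/mol. Against this stands an electronic interaction energy of -27.4 kcal/mol between the two distorted partners at the transition state at B3LYP-D3(BJ)/def2-SVP in the gas phase. The whole step has a reaction energy of -57.5 kcal/mol at ωB97M-V/def2-TZVP//B3LYP-D3(BJ)/def2-SVP in the gas phase, in electronic energy, between the minima at the two ends of the path. The calculation arrives at a 6.2 kcal/mol barrier at ωB97M-V/def2-TZVP//B3LYP-D3(BJ)/def2-SVP in the gas phase, in electronic energy, above the complex of the two partners. The blind forecast of 13.0 kcal/mol for the barrier in electronic energy above the complex of the two partners at ωB97M-V/def2-TZVP//B3LYP-D3(BJ)/def2-SVP in the gas phase turned out 6.8 kcal/mol too high.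

The remaining question is how far the forming bonds have come. C5-C7 stands at 27% of its change in bond order at the transition state, and N6-C8 stands at 19% of its change in bond order. On average the two forming bonds stand at 23% of their change in bond order; the blind forecast that the transition state would be early holds: the transition state is early.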